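The reactant `CN(C)[C:1]([O:3][CH2:5][C:9](c1ccccc1)=[CH2:8])=[S:2]` has three partners on C1: a dimethylamino group, the sulfur S2, joined by a double bond, and the oxygen O3, joined by a single bond. O3 is bonded to the methylene carbon C5, and C5 to C9. C9 bears a phenyl ring and is joined by a double bond to the terminal methylene carbon C8. S2 has no partner besides C1 in this structure, and neither C1 nor C9 bears a hydrogen. The product is `CN(C)[C:1](=[O:3])[S:2][CH2:8][C:9](c1ccccc1)=[CH2:5]`. The step drawn here, read from left to right, is a [3,3] rearrangement of an O-allylic thiono compound to the S-allylic thiolo compound, drawn as one step. One bond forms, S2-C8, between the sulfur and the terminal methylene carbon. One bond breaks, O3-C5, between the oxygen and the methylene carbon attached to it in the reactant. At the carbon between the two heteroatoms, C1-O3 rises to a double bond and S2-C1 drops to a single bond. In the three-carbon unit, C5-C9 rises to a double bond and C9-C8 drops to a single bond. C9, the central carbon of that unit, is an atom of neither S2-C8 nor O3-C5. C5 is the terminal methylene carbon of the product, and C8 is the methylene carbon bonded to sulfur. At the saddle point the reacting atoms S2, C1, O3, C5, C9 and C8 form a ring of six atoms, in the chair shape. Every barrier here is an electronic energy at B3LYP-D3(BJ)/def2-SVP; every structure stays as optimised in the gas phase; a solvent model changes the energy alone; barriers are heights above the reactant at its lowest located minimum. The barrier of this step is 27.6 kcal/mol in the gas phase, 27.1 kcal/mol in a conductor-like polarizable continuum model of toluene; the shift with the change of medium is -0.5 kcal/mol. Among the steps counted for the class, 367 in all, the median shift of the barrier is -0.9 kcal/mol; eight of ten lie between -1.3 kcal/mol and -0.3 kcal/mol; this step, itself counted, lies within that span. When a further step of the class is taken up, the barrier in the conductor-like model of toluene is estimated as the one in the gas phase less 0.9 kcal/mol; the margin that goes with the estimate is 0.6 kcal/mol, the span's greatest distance from the median; the margin tells how well the one medium's barrier can stand in for the other's, nothing on the continuum model's accuracy; with 0.6 kcal/mol of margin on 0.9 kcal/mol, eight cases of ten share the sign of the shift, while its size runs from -1.3 kcal/mol to -0.3 kcal/mol. This step's barrier by the rule is 27.6 kcal/mol less 0.9 kcal/mol, which is 26.7 kcal/mol, beside 27.1 kcal/mol computed in the conductor-like model of toluene, and that leaves 0.4 kcal/mol, inside the margin; the barrier in the gas phase, left as it is, lies 0.5 kcal/mol from the value computed in the conductor-like model of toluene.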